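`C[C:4](=[S:1])[O:6][c:2]1ccccc1-c1cccc(F)c1>>C[C:4]([S:1][c:2]1ccccc1-c1cccc(F)c1)=[O:6]`

`C[C:4](=[S:1])[O:6][c:2]1ccccc1Oc1ccccc1>>C[C:4]([S:1][c:2]1ccccc1Oc1ccccc1)=[O:6]`

The two reactions shown share their class: either one, taken from left to right as drawn, is a 1,3 shift of an aryl group from oxygen to sulfur in O-aryl thiono compounds.

Both reactions share the same reacting core: the methyl-bearing carbon C4, the sulfur S1, the oxygen O6 and the ring carbon C2. On the left-hand side of each reaction, C4 carries a double bond to S1 and a single bond to O6, and O6 links C4 to C2 of a benzene ring. On the right-hand side of each, S1 links C4 to C2, and C4 carries a double bond to O6. The C2-S1 bond is new on the right-hand side, and the C2-O6 bond is gone. O6-C4 rises to a double bond, and C4-S1 drops to a single bond.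

The changed group stands on the ring carbon next to C2, which places it next to an atom whose bonds change. On the left-hand side it occupies the ring position adjacent to the one bearing O6, and on the right-hand side the ring position adjacent to the one bearing S1. In the 3-fluorophenyl member, that ring carbon is bonded directly to a second benzene ring, whose fluorine stands meta to this link and further off from the reacting atoms. In the phenoxy member, the same ring carbon bears an oxygen atom, and this oxygen bears an unsubstituted phenyl ring.

Two reaction energies within 1.0 kcal/mol of each other are too close to call; otherwise the more negative one is named as the lower; reactants and products keep their gas-phase structures, and the solvent model is applied to these in a single-point calculation; neither the kind of energy nor the level changes: each number is an electronic reaction energy at B3LYP-D3(BJ)/def2-SVP; for both members the reaction energy is taken between the reactant and the product, each at its lowest located minimum, right-hand side less left-hand side.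

The 3-fluorophenyl member has a reaction energy of -9.6 kcal/mol in the gas phase, the phenoxy member one of -11.9 kcal/mol; the phenoxy member's reaction energy is the lower of the two, by 2.3 kcal/mol.

In a conductor-like polarizable continuum model of toluene, -9.9 kcal/mol is computed as the reaction energy of the 3-fluorophenyl member, -12.2 kcal/mol as that of the phenoxy member: the phenoxy member is lower in reaction energy by 2.3 kcal/mol.

The difference, the phenoxy member's reaction energy less the 3-fluorophenyl member's, is what a formal exchange would cost or give: the phenoxy member's reaction forwards together with the 3-fluorophenyl member's backwards.

The 3-fluorophenyl member's reaction energy shifts by -0.3 kcal/mol between the gas phase and the conductor-like model of toluene; the phenoxy member's shifts by -0.3 kcal/mol; the difference is -2.3 kcal/mol both times: unchanged to the tenth.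

In this class, where 160 pairs of 145 reactions are counted, signs aside, the median is 0.3 kcal/mol for a reaction energy's shift and 0.1 kcal/mol for a difference's change, and 0.3 kcal/mol bounds the change in eight pairs out of ten; a lower member is named in the gas phase in 60 pairs; in the conductor-like model of toluene that member stays lower in 53, gives way in none, and the call is too close in 7; this pair was itself counted for the class.

In the case of one more pair from this class, take the difference as it stands in the gas phase and use that value in the conductor-like model of toluene: eight pairs out of ten stay within 0.3 kcal/mol; the ranking is kept in 53 of 60 ranked pairs; a difference changes by 0.1 kcal/mol in the median, a reaction energy on its own shifts by 0.3 kcal/mol: at least twice as much; whether the continuum model is right in itself, these counts do not say.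

The rule holds exactly here: the difference is the same to the tenth at both settings; the phenoxy member stays the lower member, in the gas phase and in the conductor-like model of toluene.

How often such an estimate holds was counted on some computed cases of the class; for further cases it may hold less often.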